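`COC[C:4](=[CH2:5])[CH2:9][O:2][C:7](SC)=[S:8]>>COC[C:4]([CH2:5][S:8][C:7](SC)=[O:2])=[CH2:9]`

`CS[C:7]([O:2][CH2:9][C:4](C1CC1)=[CH2:5])=[S:8]>>CS[C:7](=[O:2])[S:8][CH2:5][C:4](C1CC1)=[CH2:9]`

The two reactions shown share their class: either one, taken from left to right as drawn, is a [3,3] rearrangement of an O-allylic thiono compound to the S-allylic thiolo compound, drawn as one step.

One group separates the two reactions: the methoxymethyl member bears a methoxymethyl group on C4, and the cyclopropyl member bears a cyclopropyl group there. The methoxymethyl group is attached through its methylene carbon, the cyclopropyl group through a carbon of its three-membered ring. On the left-hand side of each reaction stands the O-allylic thiono compound, in which the chain runs from the terminal methylene C5 through C4 and C9 to O2 and C7, and S8 is the doubly bonded sulfur on C7. On the right-hand side stands the S-allylic thiolo compound. The bond changes apply to both members. S8-C5 forms and O2-C9 breaks. C7-O2 rises to a double bond, and S8-C7 drops to a single bond. C9-C4 rises to a double bond, and C4-C5 drops to a single bond. The varied group stands on C4 on both sides. C4 is itself an atom whose bonds change, and it lies next to C5 and C9, the carbons of the bond that forms and the bond that breaks.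

Reaction energies are ranked with their signs, the more negative being the lower, and not ranked at 1.0 kcal/mol or less apart; the four numbers rest on the structures optimised at B3LYP-D3(BJ)/def2-SVP, on which the harmonic frequencies are computed at the same level; the reaction energies compared come from the single level B3LYP-D3(BJ)/def2-SVP, for the gas phase; for both members the reaction energy is taken between the reactant and the product, each at its lowest located minimum, right-hand side less left-hand side; in the free energies the temperature is 298.15 K and each molecule is an ideal gas at 1 atm. In electronic energy the methoxymethyl member shows a reaction energy of -12.9 kcal/mol, the cyclopropyl member one of -11.9 kcal/mol: a difference of 1.0 kcal/mol, too close to call. Taken in free energy, the reaction energy is -16.0 kcal/mol in the methoxymethyl member's case and -14.3 kcal/mol in the cyclopropyl member's, so that the methoxymethyl member lies 1.7 kcal/mol lower. Subtracting the methoxymethyl member's reaction energy from the cyclopropyl member's gives the energy of a formal exchange: the cyclopropyl member's reaction forwards, the methoxymethyl member's backwards. The methoxymethyl member's reaction energy shifts by -3.1 kcal/mol between electronic energy and free energy; the cyclopropyl member's shifts by -2.4 kcal/mol; that takes the difference from +1.0 kcal/mol to +1.7 kcal/mol: a change of 0.7 kcal/mol. In this class, where 143 pairs of 121 reactions are counted, the median sizes are 0.8 kcal/mol for the shift of a reaction energy and 0.5 kcal/mol for the change of a difference; in eight pairs out of ten the change stays at 1.2 kcal/mol or less; ranking is possible in electronic energy for 64 pairs: in free energy the ranking comes out the same in 47, opposite in 1, too close to call in 16; this pair was itself counted. If the pair is a new one of this class, the difference in free energy can be put equal to the one in electronic energy, a rule that is off by 1.2 kcal/mol or less eight times out of ten; the lower member stays the lower in 47 of 64 pairs that can be ranked; single reaction energies are shifted more, but less than twice as much: 0.8 kcal/mol against 0.5 kcal/mol in the median; the counts compare one setting with the other and give no verdict on the harmonic treatment. Held against that rule, this pair's difference changes by 0.7 kcal/mol, within the rule's 1.2 kcal/mol; and a ranking is possible in free energy (the methoxymethyl member lower) but not in electronic energy.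

How often such an estimate holds was counted on some computed cases of the class; for further cases it may hold less often.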